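Start with the groups in the drawing: `COC(=O)C[N:2]=[N+:1]=[N-:9].C[C:5](C)=[CH2:7]>>COC(=O)C[N:2]1[N:1]=[N:9][CH2:7][C:5]1(C)C`. In the azide, N2 carries a methylene that leads on to a methyl ester group, N1 stands in the middle of the chain of three nitrogens, and N9 is the open end of that chain with nothing else on it. In the alkene, C5 carries two methyl groups and C7 carries two hydrogens. Reading across to the right-hand side, N2-C5 forms and N9-C7 forms, so N2, N1, N9, C7 and C5 close into a five-membered ring. That ring keeps both methyl groups on C5 and the ester side chain on N2. C5-C7 drops to a single bond, and N2-N1 drops to a single bond.

The step drawn here, read from left to right, is a 1,3-dipolar cycloaddition of an azide to an alkene.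

I plan reactions and do not run these calculations, and what I want from them here is plain. How high is the barrier for this pair? How far does that figure differ from one level to another, with the structures left as they are? And what does each level give for the reaction energy?

The saddle point and the minima on both sides were optimised at B3LYP-D3(BJ)/def2-SVP, and at the saddle point the reacting atoms form a ring of five atoms. Every other level here is a single point on those structures. Unless the sentence names something else, read every energy as electronic energy at B3LYP-D3(BJ)/def2-SVP in the gas phase and every barrier as measured from the separated molecules.

For this pair, the calculation gives a 13.4 kcal/mol barrier in electronic energy above the separated molecules at B3LYP-D3(BJ)/def2-SVP in the gas phase. The step from the two molecules to the ring comes with a reaction energy of -28.4 kcal/mol in electronic energy between the separate, relaxed molecules of the two sides at B3LYP-D3(BJ)/def2-SVP in the gas phase.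

Now the structures stay put and the level changes. Next comes a 17.4 kcal/mol barrier in electronic energy above the separated molecules at M06-2X/6-31G(d)//B3LYP-D3(BJ)/def2-SVP in the gas phase. Set against the starting figure, in electronic energy in the gas phase, the change from B3LYP-D3(BJ)/def2-SVP to M06-2X/6-31G(d)//B3LYP-D3(BJ)/def2-SVP raises the barrier, counted from the separated molecules, by 4.0 kcal/mol. For the step as a whole, on the same geometries, there is a reaction energy of -35.3 kcal/mol in electronic energy between the separate, relaxed molecules of the two sides at M06-2X/6-31G(d)//B3LYP-D3(BJ)/def2-SVP in the gas phase.

The final set of single points brings an 18.9 kcal/mol barrier in electronic energy above the separated molecules at ωB97X-D/6-311+G(d,p)//B3LYP-D3(BJ)/def2-SVP in the gas phase. Against the same starting figure, in electronic energy in the gas phase, the change from B3LYP-D3(BJ)/def2-SVP to ωB97X-D/6-311+G(d,p)//B3LYP-D3(BJ)/def2-SVP raises the barrier, counted from the separated molecules, by 5.5 kcal/mol. The two sides of the drawing then stand apart by a reaction energy of -32.1 kcal/mol in electronic energy between the separate, relaxed molecules of the two sides at ωB97X-D/6-311+G(d,p)//B3LYP-D3(BJ)/def2-SVP in the gas phase.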